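What lay before the forecaster was the drawn reaction, `C1O[C@H]1[C@H:7]([OH:8])[CH3:2]>>[CH4:2].C1O[C@H]1[CH:7]=[O:8]`, together with the list of bonds that change; nothing of the optimised geometries, of the bond orders or of the energies was available to it. The drawn structures say this much. The reactant `[CH3:2][C@@H:7]([OH:8])[C@H]1CO1` carries a hydroxyl group and a methyl group on the same carbon, C7, which also bears an epoxide ring of three atoms. Between reactant and products, C2-H8 forms, O8-H8 breaks and C2-C7 breaks, while C7-O8 rises to a double bond. The products are methane, `C`, and the epoxy aldehyde `O=C[C@H]1CO1`. The epoxide ring is drawn alike on both sides.

From these structures the forecaster reasoned that H8 would have to reach the methyl carbon inside a tight four-membered arrangement of C2, C7, O8 and H8. It reasoned that the overlap in such an arrangement would be poor. The barrier was therefore expected to come close to the strength of the carbon-carbon bond that is given up. The forecaster thought that the new carbonyl group and the new bond to hydrogen would about repay the two bonds lost, and that the barrier would thus be intrinsic. The epoxide was expected to act as a spectator that might take a small amount off the barrier. On the geometry, the forecaster argued that oxygen would keep its hydrogen until the methyl group was largely detached. O8-H8 should then be moderately stretched, and C2-H8 should remain clearly longer than an ordinary bond of its kind. With the hydrogen pictured between its two partners and the heavy-atom bond substantially broken, the forecaster concluded that the transition state would be central.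

The energies at ωB97X-D3/def2-TZVP are electronic energies in the gas phase, each side as the set optimised it, the molecules of a side together as one complex: the energies and the saddle point come from the data set of Grambow, Pattanaik and Green, which checked that the motion of the imaginary mode fits the bonds that change and reports no path followed down from the saddle point. Ours, at B3LYP-D3(BJ)/def2-SVP on the set's geometries, are the bond orders (Wiberg, IAO basis), the IAO charges and any energy named at that level.

The geometry of the saddle point is taken up before the energies. Its reacting atoms form a ring of four atoms, and the vibrational analysis shows a single imaginary frequency of 2084i cm-1. The hydrogen's old bond is the natural place to begin: the optimised structures have O8-H8 at 0.96 Å in the reactant and O8-H8 at 1.35 Å at the transition state. For this distance, the forecast of 1.22 Å for O8-H8 came out 0.13 Å too short, which counts as a hit. On the other side of the same hydrogen, the saddle point has C2-H8 at 1.34 Å, against C2-H8 at 1.09 Å in the products' complex. The blind forecast of 1.50 Å for C2-H8 at the transition state came out 0.16 Å too long. The heavy-atom bond of the ring stands with C2-C7 at 1.51 Å in the reactant and C2-C7 at 1.95 Å at the transition state.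

Bond orders give each bond a share of its change. In the new bond to carbon, C2-H8 stands at 30% of its change in bond order; in the bond to oxygen, O8-H8 stands at 75% of its change in bond order. For the carbon-carbon bond, C2-C7 stands at 55% of its change in bond order, and the carbonyl bond in the making has a bond order of 1.17 for C7-O8. By bond order O8-H8 is further broken than C2-C7, so the guess that oxygen would keep its hydrogen until the methyl group was largely detached does not hold. The calculation adds that on average the three forming and breaking bonds stand at 53% of their change in bond order, with a synchronicity of 0.78 at the transition state. Regarding the position of the saddle point between the two sides: the blind forecast that the transition state would be central holds: this is a central transition state.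

The charges on the methyl carbon complete the description of the ring: C2 carries a charge of -0.39 e on C2 in the reactant and a charge of -0.58 e on C2 at the transition state.

The energies remain. Between the two sides the data set has a reaction energy of 11.7 kcal/mol. At this level the set thus puts the reaction further uphill than the forecaster's guess that the new bonds would about repay those lost. For the back reaction it gives a reverse barrier of 81.4 kcal/mol above the products' complex. In the forward direction the saddle point stands as a 93.1 kcal/mol barrier above the reactant. As to that height, the blind forecast of 88.0 kcal/mol for the barrier came out 5.1 kcal/mol too low.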